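Question: which bonds have to be made and broken in `O=[C:5]1[CH2:4][C@:6](c2ccccc2)(C2CC2)[O:7]1>>O=[C:5]=[O:7].c1ccc([C:6](C2CC2)=[CH2:4])cc1`, and what barrier does the calculation assign to this step?

The step drawn here, read from left to right, is a loss of carbon dioxide from a beta-lactone ([2+2] cycloreversion to an alkene).

C4-C5 and C6-O7 are the two bonds that break, and no bond forms between atoms that stand apart in the reactant. The reactant holds a four-membered ring of C5, C4, C6 and O7. C5 is a carbonyl carbon: it carries a doubly bonded oxygen outside the ring and is singly bonded to O7 and to C4. C4 is a methylene carbon with two hydrogens. C6 is a stereocentre: it bears a phenyl group and a cyclopropyl group beside its ring bonds to C4 and O7. O7-C5 rises to a double bond, and C5 ends as the carbon of carbon dioxide, with O7 as one of its two oxygens. C4-C6 rises to a double bond in the other product, an alkene with a methylene end at C4, and the stereocentre at C6 is gone.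

Every barrier here is an electronic energy at B3LYP-D3(BJ)/def2-SVP; as its zero a barrier has the reactant at its lowest located minimum; the geometries are those optimised in the gas phase, and a solvent model enters by single-point energies on them. This step has a barrier of 29.6 kcal/mol in the gas phase and one of 25.1 kcal/mol in a conductor-like polarizable continuum model of toluene; that makes a shift of -4.5 kcal/mol. Across the 172 steps counted in this class, this change of medium moves the barrier by -2.1 kcal/mol in the median; -3.5 kcal/mol to -0.3 kcal/mol covers eight of ten steps; this step, itself counted, lies below that span. Turning to a further step of this class, the estimate of the barrier in the conductor-like model of toluene is the value in the gas phase less 2.1 kcal/mol, plus or minus 1.8 kcal/mol (so far does the span reach from its median); no error of a continuum model is in that margin, only the spread of the shift; with 1.8 kcal/mol of margin on 2.1 kcal/mol, eight cases of ten share the sign of the shift, while its size runs from -3.5 kcal/mol to -0.3 kcal/mol. Worked through for this step, 29.6 kcal/mol less 2.1 kcal/mol equals 27.5 kcal/mol; in the conductor-like model of toluene the calculation finds 25.1 kcal/mol, so that 2.4 kcal/mol lies between the two, outside the margin; had nothing been taken off, 4.5 kcal/mol would lie between the two.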